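Look first at what sits around the reacting atoms in `c1cccc2[nH][c:2]([O-:1])c(c12)C1C(=O)c2cc(OC)ccc2N=1.C[CH2:8][Br:3]>>COc1cc2c(N=C(c3[c:2]([O:1][CH2:8]C)[nH]c4ccccc43)C2=O)cc1.[Br-:3]`. You see O1 with its negative charge on C2, a ring carbon that also bears the ring nitrogen of the indole unit. The carbon next to C2 carries the neighbouring ring system with its imine and its ketone. On the other partner, C8 is a methylene carbon bearing a methyl group and Br3. The change drawn is a halide displacement at carbon by an aryloxide. Which bonds have to change? O1-C8 forms and C8-Br3 breaks, and in the products Br3 is a bromide ion.

What would you make of O1 as the attacking atom? The forecaster reasoned that the charge on O1 would be spread through C2 into the indole ring and across the imine and ketone. It reasoned that this would make O1 a weak oxygen nucleophile. The forecaster argued that the step would have only a small driving force. It expected a barrier higher than for a simple phenoxide. The forecaster judged that these two points would push the transition state toward the later side, with C8-Br3 stretched and O1-C8 fairly short.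

Now to the structures themselves. For comparison, the reactant has C8-Br3 of length 1.98 Å at the start of the path, and the product has O1-C8 at 1.48 Å in the path's last minimum. The transition state shows lengths of 1.98 Å for O1-C8 and 2.59 Å for C8-Br3 at the transition state. As to the forming bond, the forecast of 1.97 Å for O1-C8 came out 0.01 Å too short. The guess of 2.45 Å for C8-Br3 came out 0.14 Å too short.

How far have the bonds changed at that point? GFN2-xTB yielded both the charges and the Wiberg bond orders. The computation yields an O1-C8 bond order of 0.32 in the transition state and a C8-Br3 bond order of 0.47. Next to O1 you find a C2-O1 bond order of 1.42. And which partner gives electrons? The substrate has given up charge at the transition state, and the bromoethane has taken up charge at the saddle point.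

How high is the climb, then? For the energies, the scale is gas-phase electronic energy, from the partners' complex, where nothing else is named. The source of both energies and geometries is OrbMol v2, a neural network potential. The step comes out with a barrier of 23.1 kcal/mol. The blind guess of 20.0 kcal/mol for the barrier was 3.1 kcal/mol too low. The path started from a single initial conformer. The potential approximates ωB97M-V with def2-TZVPD.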